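What can be read off the drawings before any number is asked for? The methyl member is `C[CH:5]([C:6](N)=[O:1])[C:8](N)=O>>C/[CH:5]=[C:6](\N)[O:1][C:8](N)=O`, and the hydrogen member is `N[C:6](=[O:1])[CH2:5][C:8](N)=O>>N[C:6]([O:1][C:8](N)=O)=[CH2:5]`. In each reactant C5 is a tetrahedral carbon that bears two primary amide groups, one through C6 and one through C8. O1 is the carbonyl oxygen on C6. Between reactant and product C5-C8 breaks and C8-O1 forms. C5-C6 rises to a double bond, and C6-O1 drops to a single bond. The four reacting atoms C5, C6, O1 and C8 make up a ring of four at the transition state. The one thing that varies is the group on C5: methyl in `CC(C(N)=O)C(N)=O`, hydrogen in `NC(=O)CC(N)=O`. It sits directly on an atom that gives up a bond.

What would one make of that from the structures alone? The forecaster pictured C8 sitting between C5 and O1 at the saddle point, with negative charge expected on C5. The forecaster reasoned that the methyl group would stabilise the developing double bond as an added alkene substituent. It thought that an alkyl group might disfavour the negative charge on C5, but it expected that charge to be spread into the amide at C6. The forecaster argued that a bond from C8 to a tertiary carbon should be weaker. On balance the methyl member was expected to have the lower barrier by a small margin.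

What has to be fixed before an energy means anything? The convention: barriers are counted from the reactant as the data set optimised it on its own; unless something else is named they are given in electronic energy, in the gas phase, at B3LYP-D3/TZVP. The energies are the RGD1 data set's own, at B3LYP-D3/TZVP; the set assigned each saddle point to its reaction with a trained classifier and reports no path followed from any of them at a DFT level; bond orders and charges are ours, at B3LYP-D3(BJ)/def2-SVP on the data set's geometries.

Which member, then? On the two barriers: the blind forecast that the methyl member would have the lower barrier holds: the barrier in electronic energy at B3LYP-D3/TZVP in the gas phase (above the reactant as the data set optimised it on its own) for the methyl member, 66.1 kcal/mol, is lower than that for the hydrogen member, 67.2 kcal/mol. The calculation gives the difference directly: the barrier in electronic energy at B3LYP-D3/TZVP in the gas phase (above the reactant as the data set optimised it on its own) of the methyl member lies 1.1 kcal/mol below that of the hydrogen member. On the size of the gap: the blind forecast of 2.0 kcal/mol for the gap by which the methyl member would lie below the other, both barriers taken in electronic energy at B3LYP-D3/TZVP in the gas phase (above the reactant as the data set optimised it on its own), came out 0.9 kcal/mol too large, which counts as a hit.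

What do the two saddle points look like side by side? One needs to know what the quantities mean: charges are IAO charges and bond orders are Wiberg bond orders in the IAO basis, at B3LYP-D3(BJ)/def2-SVP on the data set's geometries. On the position of each saddle point, the transition state is central in both members. For the two bonds at C8 and the atoms around them, the calculation finds that the two members are about the same in the share of its change in bond order that C8-O1 has made, the share of its change in bond order that C5-C8 has made, the charge on C8 and the charge on O1, all at the transition state. The varied group stands on C5. What charge sits there? According to the calculation, the charge on C5 at the transition state of the hydrogen member, -0.52 e, is more negative than that at the transition state of the methyl member, -0.33 e.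

And the product side of each step? Here the calculation finds that the reaction energy in electronic energy at B3LYP-D3/TZVP in the gas phase (between the molecules of the two sides, each as the data set optimised it on its own) for the hydrogen member, 25.2 kcal/mol, and that for the methyl member, 24.6 kcal/mol, are about the same.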